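`CC[C:3]#[N+:2][CH2-:1].CS[C:5]#[C:4]C>>CC[C:3]1=[N:2][CH2:1][C:4](C)=[C:5]1SC` and `CC[C:3]#[N+:2][CH2-:1].C[C:4]#[C:5]C(F)(F)F>>CC[C:3]1=[N:2][CH2:1][C:4](C)=[C:5]1C(F)(F)F`.

One class holds both reactions shown: taken from left to right as drawn, either one is a 1,3-dipolar cycloaddition of a nitrile ylide to an alkyne.

Both members start from the same nitrile ylide: a methylene end C1 with a negative formal charge, a positively charged N2, and C3, which bears an ethyl group. In both, the left-hand side also holds an alkyne with a methyl group on C4. In the methylthio member the other alkyne carbon, C5, bears a methylthio group; in the trifluoromethyl member it bears a trifluoromethyl group. That group is the one change between the members. The right-hand side of each reaction is a single molecule, a five-membered ring of C1, N2, C3, C5 and C4. Two bonds form, C3-C5 and C1-C4, and the drawing shows no bond broken. C5-C4, a triple bond on the left, is drawn as a double bond in the ring; the triple bond between the ylide's nitrogen and C3 is drawn double too, and the formal charges on C1 and N2 are gone. The changed group sits directly on C5 on both sides: on the left on an alkyne carbon, on the right on a ring carbon. C5 is thus an atom whose bonds change, bound to C3 through a new bond and to C4 through the double bond.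

Neither the kind of energy nor the medium changes: each number is an electronic reaction energy in the gas phase; lower means further towards the negative; at 1.0 kcal/mol or less apart, two reaction energies are too close to call; one definition serves both members: right-hand side less left-hand side, taken between the separate, relaxed molecules of the two sides; at neither level is a structure relaxed again: reactants and products stand as optimised at B3LYP-D3(BJ)/def2-SVP.

The reaction energies at B3LYP-D3(BJ)/def2-SVP are -93.1 kcal/mol (the methylthio member) and -97.2 kcal/mol (the trifluoromethyl member); the difference comes to 4.1 kcal/mol, and the lower value belongs to the trifluoromethyl member.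

The methylthio member's reaction energy at ωB97M-V/def2-TZVP amounts to -96.5 kcal/mol, the trifluoromethyl member's to -100.5 kcal/mol: the trifluoromethyl member is lower in reaction energy by 4.0 kcal/mol.

Subtracting the methylthio member's reaction energy from the trifluoromethyl member's gives the energy of a formal exchange: the trifluoromethyl member's reaction forwards, the methylthio member's backwards.

As the level changes, the methylthio member's reaction energy shifts by -3.4 kcal/mol, the trifluoromethyl member's by -3.3 kcal/mol; the difference was -4.1 kcal/mol and becomes -4.0 kcal/mol: a change of 0.1 kcal/mol.

In this class, where 330 pairs of 305 reactions are counted, a reaction energy shifts by 2.9 kcal/mol in the median, a difference by 0.4 kcal/mol (sizes only); eight in ten differences change by 0.7 kcal/mol at most; a lower member can be named at B3LYP-D3(BJ)/def2-SVP in 193 pairs: at ωB97M-V/def2-TZVP the same member is lower in 174, the other in none, and the call is too close in 19; this pair is one of the pairs counted for the class.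

Given a further pair from this class, take the difference as it stands at B3LYP-D3(BJ)/def2-SVP and use that value at ωB97M-V/def2-TZVP: eight pairs out of ten stay within 0.7 kcal/mol; the lower member stays the lower in 174 of 193 pairs that can be ranked; for a single reaction energy the median shift is 2.9 kcal/mol: at least twice a difference's 0.4 kcal/mol; the accuracy of either level is not what these counts test.

The rule, applied to this pair, misses by 0.1 kcal/mol, within the 0.7 kcal/mol allowed; the ranking is the same both times: the trifluoromethyl member lies lower at B3LYP-D3(BJ)/def2-SVP and at ωB97M-V/def2-TZVP.

How often such an estimate holds was counted on some computed cases of the class; for further cases it may hold less often.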